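On seeing `C[C:6](=[C:5]=O)[C@H:1](C)N` set beside `C[C@H:6]1[C:5](=O)[C@:1]1(C)N`, the forecaster thought of a chain folding into a three-membered ring that carries a carbonyl group. The drawn structures say what has to happen. H1 leaves C1 and ends on C6, so C1-H1 breaks and C6-H1 forms. C1 turns to the carbonyl carbon, where C1-C5 forms and closes the ring. C6-C5 drops to a single bond.

What would that cost? The forecaster reasoned that the open chain should be the more stable arrangement, so that the step would run uphill. It reasoned that moving a hydrogen between neighbouring carbons while a small ring closes should demand a very high barrier. The amino group and the methyl groups were thought to change that cost only slightly.

Where would the saddle point lie? The forecaster argued that an uphill step should have a transition state resembling the product. It pictured the ring bond as almost closed, though still stretched beyond a normal single bond. The hydrogen was expected to sit roughly midway, with its old bond clearly lengthened. The forecaster concluded that the transition state would be late.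

What has to be known first is the geometry. At the saddle point the reacting atoms C1, C5, C6 and H1 form a ring of four atoms. How close has C1 come to C5? The optimised structure has C1-C5 measuring 1.54 Å at the transition state, to be set against C1-C5 measuring 1.48 Å at the product end of the path. On that distance, the blind forecast of 1.85 Å for C1-C5 at the transition state is 0.31 Å longer than the calculated value.

How long is the old bond to hydrogen? It begins with C1-H1 measuring 1.11 Å at the reactant end of the path, and the saddle point shows C1-H1 measuring 1.19 Å at the transition state. The forecast of 1.35 Å for C1-H1 is 0.16 Å longer than the calculated value. The new contact of the hydrogen is C6-H1 measuring 1.58 Å.

Lengths alone do not say how far a bond has changed, and a second measure is needed: by bond order is meant the Wiberg bond order in the IAO basis, by charge the IAO charge, at B3LYP-D3(BJ)/def2-SVP. By that measure, C1-C5 has made 91% of its change in bond order at the transition state, while C1-H1 has made 26% of its change in bond order. For the hydrogen's new bond, C6-H1 has made 26% of its change in bond order. Which bond moves when? In the calculation, along the path C1-H1 lags behind C1-C5, and along the path C1-C5 changes before C6-H1. Does the path fall into separate parts? Along the path the bonds change in one stage. The remaining question is where the three bonds stand as a set: on average the three forming and breaking bonds stand at 48% of their change in bond order at the transition state. As to the place of the saddle point on the path, the blind forecast that the transition state would be late does not hold: the transition state is central.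

Now the energies, which need a convention: barriers are counted from the minimum at the reactant end of the path; unless something else is named they are given in electronic energy, in the gas phase, at ωB97M-V/def2-TZVP//B3LYP-D3(BJ)/def2-SVP. How do the two ends compare? The computed path has a reaction energy in electronic energy between the minima at the two ends of the path at ωB97M-V/def2-TZVP//B3LYP-D3(BJ)/def2-SVP in the gas phase that comes to 19.1 kcal/mol. How high is the climb, and does the answer depend on the functional? The geometry level itself yields a 67.8 kcal/mol barrier in electronic energy above the minimum at the reactant end of the path at B3LYP-D3(BJ)/def2-SVP in the gas phase. A second functional returns a 70.9 kcal/mol barrier in electronic energy above the minimum at the reactant end of the path at M06-2X/def2-TZVP//B3LYP-D3(BJ)/def2-SVP in the gas phase. The reference value is a 68.2 kcal/mol barrier in electronic energy above the minimum at the reactant end of the path at ωB97M-V/def2-TZVP//B3LYP-D3(BJ)/def2-SVP in the gas phase. Against that number, the blind forecast of 58.0 kcal/mol for the barrier in electronic energy above the minimum at the reactant end of the path at ωB97M-V/def2-TZVP//B3LYP-D3(BJ)/def2-SVP in the gas phase lies 10.2 kcal/mol under the calculated value.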